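The substituents in `COC(OC)[C@@:2]1(C)[CH2:6][C:3](=O)[O:5]1>>COC(OC)[C:2](C)=[CH2:6].O=[C:3]=[O:5]` sit on one reacting atom: C2 bears a methyl group and a dimethoxymethyl group, besides its ring bonds to C6 and O5. The dimethoxymethyl group joins C2 through a carbon that carries one hydrogen and two methoxy groups. Next to C2 stands C6, a methylene carbon with two hydrogens, bonded to C2 and C3. C3 is the carbonyl carbon: it holds a doubly bonded oxygen outside the ring, bears no hydrogen, and is joined to C6 and O5. O5 is the ring oxygen, bonded to C3 and C2. The reactant holds a four-membered ring of three carbons and one oxygen. C2 is a stereocentre as drawn, with four different neighbours: O5, C6, the methyl carbon and the dimethoxymethyl carbon.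

The step drawn here, read from left to right, is a loss of carbon dioxide from a beta-lactone ([2+2] cycloreversion to an alkene).

Two bonds break, C6-C3 and C2-O5, and these are the two ring bonds that share no atom. The other two ring bonds stay in place and change their order: C6-C2 rises to a double bond, and O5-C3 rises to a double bond. The ring thus opens into two separate molecules. C2 and C6 end up in the alkene `[CH2:6]=[C:2](C)C(OC)OC`, where C2 keeps its methyl group and its dimethoxymethyl group and C6 is a methylene end. C2 has three neighbours there, so the stereocentre of the reactant is gone. C3 and O5 end up with the carbonyl oxygen in `O=[C:3]=[O:5]`, carbon dioxide, where C3 carries two doubly bonded oxygens. As drawn, the methyl group and the dimethoxymethyl group pass through the step unchanged, and formal charges appear on neither side. The step takes one molecule to two.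

Energies are electronic, at B3LYP-D3(BJ)/def2-SVP in the gas phase, counted from the minimum at the reactant end of the path; how far a bond has come means the share made of its change in Wiberg bond order between the path's two ends. 34.8 kcal/mol is the barrier, -12.0 kcal/mol the reaction energy. The saddle point in numbers: C6-C3 1.76 Å (bond order 0.59) and C2-O5 2.20 Å (bond order 0.17). 59%: so far, on the mean, the two breaking bonds have come at the saddle point; over 142 steps of the class, computed alike, the median is 59%, and the middle eight tenths run from 57% to 60%: this step lies at that median. These steps split at their median reaction energy, -14.7 kcal/mol: the more downhill half has its saddle points at a median of 59%, the other half at 59%: within a point of each other: in this class the two halves do not part; this step is of the less downhill half. Taken class by class, 87 classes computed alike: the classes' saddle points lie at a median of 27% in the third with the most downhill median reaction energies (-107.9 kcal/mol to -31.5 kcal/mol), 39% in the middle third, 51% in the third at the uphill end (-9.5 kcal/mol to +39.7 kcal/mol); this step's class, at -14.7 kcal/mol, belongs to the middle third; for related steps textbooks know this direction, the more downhill the earlier the saddle point, as the Hammond postulate. In 0 of every 100 steps of this step's class the bond that stands in C6-C3's place is further along at the saddle point than the one in C2-O5's, in 98 the other way round; in 2 the two are level or no call can be made; in this step C2-O5 is the further along. A next step of this step's class has 2 points to allow for around the class's median: eight of ten or more of its steps keep within that.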